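What is actually drawn here, and what may be claimed from it? Start from the drawing alone: `C[C:9](=[S:8])[O:7][c:5]1cccc(-c2ccccc2Cl)c1>>C[C:9]([S:8][c:5]1cccc(-c2ccccc2Cl)c1)=[O:7]`. On the left, the ring carbon C5 carries O7, and O7 is joined to C9. C9 bears a methyl group and a double bond to S8. The ring of C5 also holds, meta to C5, a second phenyl ring with a chlorine next to the ring junction. On the right, C5 carries S8, S8 is joined to C9, and C9 keeps its methyl group and has a double bond to O7. The chlorine-bearing ring stands in the same place on both sides.

The bookkeeping is short. C5-S8 forms. C5-O7 breaks. C9-S8 drops to a single bond, and O7-C9 rises to a double bond.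

The step drawn here, read from left to right, is a 1,3 shift of an aryl group from oxygen to sulfur in O-aryl thiono compounds.

A sceptic has three things to ask. How high is the saddle point between these two structures? From which starting point is that height counted? And does the figure stay put when the method changes while the geometries are held?

The answers lie outside the drawing, and a figure needs its terms fixed in advance. Unless the sentence names something else, read every energy as electronic energy at ωB97M-V/def2-TZVP on geometries from B3LYP-D3(BJ)/def2-SVP in the gas phase and every barrier as measured from the reactant at its lowest located minimum.

With those terms in place, the step faces a barrier of 44.0 kcal/mol in electronic energy above the reactant at its lowest located minimum at ωB97M-V/def2-TZVP//B3LYP-D3(BJ)/def2-SVP in the gas phase.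

Now the starting point. The path has a minimum of its own at its reactant end, and a count can start there too. From that end, the step shows a barrier of 43.8 kcal/mol in electronic energy above the minimum at the reactant end of the path at ωB97M-V/def2-TZVP//B3LYP-D3(BJ)/def2-SVP in the gas phase. The saddle point is the same in both counts; only the zero has moved.

Next comes the method. Hold the structures and change the way their energies are evaluated: what does each level say? With the saddle point and the minima on both sides kept as optimised at B3LYP-D3(BJ)/def2-SVP, the barrier in electronic energy above the reactant at its lowest located minimum in the gas phase comes to 42.4 kcal/mol at B3LYP-D3(BJ)/def2-SVP, 41.7 kcal/mol at B3LYP-D3(BJ)/6-31G(d), 41.1 kcal/mol at PBE0-D3(BJ)/def2-TZVP, 44.3 kcal/mol at ωB97X-D/def2-TZVP and 44.0 kcal/mol at ωB97M-V/def2-TZVP.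

The level that supplied the geometries serves as the reference for the next question: how far does each of three others stand from it? Set against B3LYP-D3(BJ)/def2-SVP, B3LYP-D3(BJ)/6-31G(d)//B3LYP-D3(BJ)/def2-SVP moves the barrier, counted from the reactant at its lowest located minimum, by 0.7 kcal/mol: the two values count as about the same; both barriers are in electronic energy in the gas phase. Next in that comparison, set against B3LYP-D3(BJ)/def2-SVP, PBE0-D3(BJ)/def2-TZVP//B3LYP-D3(BJ)/def2-SVP lowers the barrier, counted from the reactant at its lowest located minimum, by 1.3 kcal/mol; both barriers are in electronic energy in the gas phase. Then, set against B3LYP-D3(BJ)/def2-SVP, ωB97X-D/def2-TZVP//B3LYP-D3(BJ)/def2-SVP raises the barrier, counted from the reactant at its lowest located minimum, by 1.9 kcal/mol; both barriers are in electronic energy in the gas phase.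

One question remains: where does the step lead? The reaction has a -12.7 kcal/mol reaction energy in electronic energy between the minima at the two ends of the path at ωB97M-V/def2-TZVP//B3LYP-D3(BJ)/def2-SVP in the gas phase. The path shows a -11.8 kcal/mol reaction energy in electronic energy between the minima at the two ends of the path at B3LYP-D3(BJ)/def2-SVP in the gas phase.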